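`COC(=O)[C:3](=[CH2:7])/[CH:9]=[CH:8]/COC/[CH:1]=[CH:6]/F`

The bonds that have to be made are C7-C6 and C8-C1, both absent on the left of `COC(=O)[C:3](=[CH2:7])/[CH:9]=[CH:8]/COC/[CH:1]=[CH:6]/F>>COC(=O)[C:3]1=[CH:9][C@@H:8]2COC[C@H:1]2[C@H:6](F)[CH2:7]1` and both present on its right. As drawn, from left to right, this step is an intramolecular Diels-Alder reaction. The reactant is one open-chain molecule, a methyl ester with no ring. C3 carries the ester group, is double-bonded to the methylene end C7 and is singly bonded to C9, and C9 is double-bonded to C8. From C8 a tether of a methylene, an ether oxygen and a second methylene runs to C1, which is double-bonded to C6, and C6 bears the fluorine. On C9-C8 the drawing places C3 and the tether on opposite sides; on C6-C1 it places the tether and the fluorine on opposite sides. C7-C3 drops to a single bond, C9-C8 drops to a single bond, C6-C1 drops to a single bond, and C3-C9 rises to a double bond. The product has two rings sharing C8-C1: a six-membered carbon ring of C3, C9, C8, C1, C6 and C7, and a five-membered ring of C8, C1, the two methylenes and the oxygen. C8, C1 and C6 are stereocentres as drawn. The comparison is of electronic energies in the gas phase; one set of geometries, optimised at B3LYP-D3(BJ)/def2-SVP, serves both levels; by reaction energy is meant the difference between the reactant and the product, each at its lowest located minimum. This step's reaction energy reads -37.2 kcal/mol at B3LYP-D3(BJ)/def2-SVP and -40.5 kcal/mol at ωB97M-V/def2-TZVP: a shift of -3.3 kcal/mol. For this class (360 counted steps), the shift has its median at -3.7 kcal/mol; -4.9 kcal/mol to -2.0 kcal/mol holds eight of ten; this step is among those counted and lies inside that span. As to a further step of the class, its reaction energy at B3LYP-D3(BJ)/def2-SVP less 3.7 kcal/mol stands for the one at ωB97M-V/def2-TZVP, allowing 1.7 kcal/mol, that span's farthest reach from its median; it is the shift's spread that the margin measures: how near either level comes to the true value is another matter. This step by the rule: -37.2 kcal/mol less 3.7 kcal/mol comes to -40.9 kcal/mol; the calculation at ωB97M-V/def2-TZVP has -40.5 kcal/mol, a gap of 0.4 kcal/mol, inside the margin.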